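`[CH:7]#[N+:5][O-:2].FC(F)[C:6](C(F)(F)F)=[O:1]>>FC(F)[C@:6]1(C(F)(F)F)[O:2][N:5]=[CH:7][O:1]1`

`Br[C:7]#[N+:5][O-:2].FC(F)[C:6](C(F)(F)F)=[O:1]>>FC(F)[C@@:6]1(C(F)(F)F)[O:2][N:5]=[C:7](Br)[O:1]1`

Read from left to right, both reactions drawn here are of one class: each is a 1,3-dipolar cycloaddition of a nitrile oxide to a carbonyl group.

Both reactions share the ketone partner, whose carbonyl carbon C6 carries a difluoromethyl group and a trifluoromethyl group and is double-bonded to O1. They also share the skeleton of the dipole: in the hydrogen member and in the bromo member alike, the nitrile oxide has C7 triple-bonded to N5, which bears a formal positive charge, and N5 singly bonded to O2, which bears a formal negative charge. Two bonds form in each reaction: C7-O1 joins the carbon end of the nitrile oxide to the carbonyl oxygen, and O2-C6 joins its oxygen end to the carbonyl carbon. No bond breaks outright; C7-N5 drops to a double bond, O1-C6 drops to a single bond, and the formal charges on N5 and O2 disappear. The one group that is changed stands on C7: hydrogen in the hydrogen member, bromine in the bromo member. C7 is a reacting atom, and the group thus sits directly on an atom that gains a bond. Each product is a five-membered ring of O1, C6, O2, N5 and C7, with a double bond between N5 and C7; C6 now carries four different substituents, and the varied group stays on C7.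

For either member a barrier is the height above the separated molecules; no structure is optimised anew for either level: the geometries are those of B3LYP-D3(BJ)/def2-SVP; gaps of 1.0 kcal/mol or less are left uncalled; all barriers here are electronic energies in the gas phase. At M06-2X/def2-TZVP one finds a barrier of 9.6 kcal/mol for the hydrogen member and of 6.2 kcal/mol for the bromo member: the bromo member has the lower one, by 3.4 kcal/mol. At ωB97M-V/def2-TZVP, the hydrogen member has a barrier of 7.2 kcal/mol and the bromo member one of 3.0 kcal/mol: the two lie 4.2 kcal/mol apart, and the bromo member has the lower barrier. Between M06-2X/def2-TZVP and ωB97M-V/def2-TZVP the two barriers move by -2.4 kcal/mol (the hydrogen member) and -3.2 kcal/mol (the bromo member); the bromo member's barrier less the hydrogen member's makes a gap of -3.4 kcal/mol before the change and of -4.2 kcal/mol after, a move of 0.8 kcal/mol. Among 41 counted pairs that 41 reactions of the class form, the sizes of the moves have these medians: 3.0 kcal/mol for a barrier, 0.7 kcal/mol for a gap; for eight of ten gaps the move is 0.8 kcal/mol or less; of the 33 pairs whose gap is called at M06-2X/def2-TZVP, the order is kept at ωB97M-V/def2-TZVP by 33, turned round by none and too close to call for none; this pair is among those counted. For a further pair of this class, the gap at ωB97M-V/def2-TZVP is estimated as the gap at M06-2X/def2-TZVP, plus or minus 0.8 kcal/mol in eight cases of ten; against a gap's 0.7 kcal/mol, a barrier's own median move is 3.0 kcal/mol: twice as much or more; these numbers are on the change of level alone, not on how true either level is. Worked on this pair: a move of 0.8 kcal/mol, within the 0.8 kcal/mol that eight of ten keep; the order of the two holds, with the bromo member the lower at M06-2X/def2-TZVP as at ωB97M-V/def2-TZVP.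

How often such an estimate holds was counted on some computed cases of the class; for further cases it may hold less often.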